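`COC(=O)[N+:3](=[O:8])[O-:7].C[C:6]#[C:9]C`

Let us take this case slowly, and start with the groups. N3 is a nitrogen that carries an ester group, through the carbonyl carbon, and two oxygens, O7 and O8. Its partner is a small hydrocarbon: C6 and C9 are the two carbons of a triple bond, and each of them carries one methyl group. Here is the reaction as drawn: `COC(=O)[N+:3](=[O:8])[O-:7].C[C:6]#[C:9]C>>COC(=O)[N:3]1[O:8][C:6](C)=[C:9](C)[O:7]1`.

What can you read off the left side? N3 bears a formal plus charge and O7 a formal minus, and O8 is joined to N3 by a double bond, so this is a nitro group standing on an ester carbon. What about the right side? Both ends of the triple bond are alike, each with its methyl group, so you can tell C6 from C9 only by the labels.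

Now follow those labels into the product. Where has O8 gone? It is bonded to C6. And O7? It is bonded to C9. N3 keeps both oxygens and its ester group, and C6 and C9 keep their methyl groups and stay bonded to each other. Count round the new ring as drawn: N3, O8, C6, C9, O7 and back to N3, five atoms. The formal charges of the nitro group are gone, every bond from N3 to oxygen is drawn single, and C6-C9 is drawn double.

How many bonds form, then? Two, O8-C6 and O7-C9, and none breaks as drawn. All of this is one step, across one saddle point, and there the reacting atoms form a ring of five atoms. So how high is that pass?

No structure was relaxed in a solvent: each number there rests on single points at the gas-phase geometries and is set against the gas phase; energies are electronic, at B3LYP-D3(BJ)/def2-SVP, the barrier counted from the complex of the two partners; 0.5 kcal/mol or less counts as about the same. For this step the calculation gives a barrier of 29.4 kcal/mol in the gas phase. With the conductor-like model, acetonitrile lowers the barrier by 0.3 kcal/mol; toluene lowers it by 0.1 kcal/mol: both count as about the same as in the gas phase. With SMD, acetonitrile raises the barrier by 0.3 kcal/mol; toluene raises it by 0.4 kcal/mol: both count as about the same as in the gas phase. Between the conductor-like model and SMD the barrier differs most for acetonitrile: by 0.6 kcal/mol, SMD's being the higher. By charge is meant the IAO charge. The labelled atoms are N3, O7 and O8 of the nitro group and C6 and C9 of the triple bond: O8-C6 and O7-C9 form, O8-N3 drops to a single bond, C6-C9 drops to a double bond, and N3-O7 stands single in both drawings. The labelled atoms bear 0.29 e less charge, whatever its sign, at the transition state than at the reactant end of the path. Of every 100 steps computed alike whose labelled atoms bear over 0.10 e less charge, signs aside, at the transition state, acetonitrile in the conductor-like model lowers the barrier in 31, leaves it about the same in 36 and raises it in 33: this step is one of the 36 with about the same barrier; in SMD acetonitrile leaves this step's barrier about the same.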